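`COC(=O)[N:5]=[N+:9]=[N-:6].CCC/[CH:8]=[CH:4]\C>>CCC[C@@H:8]1[N:6]=[N:9][N:5](C(=O)OC)[C@@H:4]1C`

`COC(=O)[N:5]=[N+:9]=[N-:6].CC(C)/[CH:8]=[CH:4]\C>>COC(=O)[N:5]1[N:9]=[N:6][C@@H:8](C(C)C)[C@H:4]1C`

As drawn, from left to right, either reaction is a 1,3-dipolar cycloaddition of an azide to an alkene.

The propyl member and the isopropyl member start from the same azide, methyl azidoformate: a chain of three nitrogens, with a methyl ester group on N5, N9 in the middle carrying the positive charge and N6 at the end carrying the negative one. Each alkene has one hydrogen on C4 and one on C8, and its C4-C8 double bond is drawn cis. C4 carries a methyl group in both. In both members two bonds form, N5-C4 and N6-C8, so the nitrogen with the ester ends up on the carbon with the methyl group. No bond breaks outright: C4-C8 drops to a single bond, and N5-N9 drops to a single bond.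

The one group that is changed stands on C8, a carbon that takes part in the new bond N6-C8. The propyl member has a straight chain of three carbons joined through its end; the isopropyl member has three carbons joined through the middle one, which bears two methyl groups. Each product is a triazoline, a five-membered ring of N5, N9, N6, C8 and C4, with a double bond between N9 and N6, the ester on N5, the methyl group on C4 and the propyl or isopropyl group on C8.

Either member's barrier starts from the separated molecules; the numbers compared are electronic energies in the gas phase; gaps of 1.0 kcal/mol or less are left uncalled; both levels use one set of geometries, optimised at B3LYP-D3(BJ)/def2-SVP.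

For the propyl member the barrier at B3LYP/def2-SVP is 19.6 kcal/mol, for the isopropyl member it is 21.2 kcal/mol; the gap is 1.6 kcal/mol, and the lower barrier is the propyl member's.

At B3LYP-D3(BJ)/def2-SVP the calculation gives 13.0 kcal/mol for the propyl member and 13.3 kcal/mol for the isopropyl member, a gap of 0.3 kcal/mol: too close to call.

Between B3LYP/def2-SVP and B3LYP-D3(BJ)/def2-SVP the two barriers move by -6.6 kcal/mol (the propyl member) and -7.9 kcal/mol (the isopropyl member): the gap (the isopropyl member's barrier less the propyl member's) goes from +1.6 kcal/mol to +0.3 kcal/mol and so moves by 1.3 kcal/mol.

Taking the counted pairs of the class together, 648 pairs of 640 reactions, a barrier's move has a median size of 7.5 kcal/mol, a gap's move one of 0.6 kcal/mol, and eight of ten gaps move by no more than 1.2 kcal/mol; among the 355 pairs with a called gap at B3LYP/def2-SVP the order is the same at B3LYP-D3(BJ)/def2-SVP for 294, the other way round for 1 and too close to call for 60; the count takes in this pair too.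

As for a further pair of this class, the gap at B3LYP/def2-SVP carries over to B3LYP-D3(BJ)/def2-SVP as it is, within 1.2 kcal/mol in eight cases of ten; a single barrier is another matter: its median move, 7.5 kcal/mol, is at least twice the gap's, 0.6 kcal/mol; the 1.2 kcal/mol comes from the spread of the gaps' moves and says nothing of the error of either level.

Worked on this pair: a move of 1.3 kcal/mol, beyond the allowance of 1.2 kcal/mol; and the order that is called at B3LYP/def2-SVP cannot be called at B3LYP-D3(BJ)/def2-SVP.

How often such an estimate holds was counted on some computed cases of the class; for further cases it may hold less often.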